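On the left of `C[N:2]([C:7](c1ccccc1Cl)=[O:6])[SiH:5](C)C>>C/[N:2]=[C:7](\c1ccccc1Cl)[O:6][SiH:5](C)C`, N2 carries a methyl group and the dimethylsilyl group, and it is joined to the carbonyl carbon C7. C7 carries the carbonyl oxygen O6 and a phenyl ring with a chlorine on the ring carbon next to the point of attachment. Si5 holds two methyl groups and one hydrogen besides its bond to N2. On the left, O6 has C7 as its only partner. On the right of the arrow it has two partners, C7 and Si5, and N2 is left with its methyl group and C7.

The step drawn here, read from left to right, is a 1,3-shift of a silyl group from nitrogen to oxygen.

Which bonds are involved? Si5-O6 forms and Si5-N2 breaks. N2-C7 rises to a double bond and C7-O6 drops to a single bond. The ring, its chlorine and the methyl groups carry no bond that changes.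

How hard should such a shift be? The forecaster pictured silicon bridged between N2 and O6 in a cyclic transition state. It reasoned that silicon could expand its coordination and that it would accommodate such a bridge comfortably. The carbonyl oxygen was thought to be nucleophilic and already close to silicon. The forecaster judged that little reorganization would be needed to bring O6 into bonding range. The forecaster expected the hydrogen on silicon to ease the bridge compared with a third methyl group. The ortho chlorine would reduce the donor strength of O6; it would also weaken the hold of nitrogen on silicon. The methyl group on N2 was thought to be small enough to leave the shift unimpeded. The forecaster inferred a figure for the barrier from these effects.

How should the two silicon bonds behave, and where should the saddle point sit? The forecaster reasoned that silicon would tolerate five-coordination. It concluded that the two bond changes would run together through a single cyclic transition state. The forecaster expected a central transition state since both ends would be neutral and similarly bonded. It expected one smooth stage with no intermediate and no shoulder.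

Now the calculation, and the height of the climb. What follows is electronic energy at B3LYP-D3(BJ)/def2-SVP in the gas phase wherever nothing else is named, with each barrier counted from the minimum at the reactant end of the path. The calculation gives a 16.0 kcal/mol barrier in electronic energy above the minimum at the reactant end of the path at B3LYP-D3(BJ)/def2-SVP in the gas phase. Right beside it stands a 13.8 kcal/mol barrier in electronic energy above the minimum at the reactant end of the path at ωB97M-V/def2-TZVP//B3LYP-D3(BJ)/def2-SVP in the gas phase. On the height, the blind forecast of 28.0 kcal/mol for the barrier in electronic energy above the minimum at the reactant end of the path at B3LYP-D3(BJ)/def2-SVP in the gas phase came out 12.0 kcal/mol too high.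

Where on the path does the saddle point lie? The transition state comes at 41% of the stretch of the path in which the bonds change. Bond orders are Wiberg bond orders in the IAO basis. At that point the two contacts of silicon are what to look at: at 41% of the stretch of the path in which the bonds change the electronic energy at B3LYP-D3(BJ)/def2-SVP in the gas phase is 16.0 kcal/mol above the minimum at the reactant end of the path, with Si5-O6 at 1.99 Å (bond order 0.41), Si5-N2 at 2.02 Å (0.46). The blind forecast that the transition state would be central holds: judged by how far the bond changes have come, the transition state is central.

How do Si5-O6 and Si5-N2 run along the stretch? Si5-O6 reaches half of its change at 38% of the stretch of the path in which the bonds change, and Si5-N2 reaches half of its change at 48% of that stretch. The blind forecast that the two bonds would change together along the path has the numbers leaning against it: they put Si5-O6 ahead, though not by enough on every measure for a firm call.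

What of the profile as a whole? The forecast that the path would run in one stage holds: the path runs in one stage.

Toward the close of the stretch, attention goes back to the same two contacts of silicon: at 98% of the stretch of the path in which the bonds change the electronic energy at B3LYP-D3(BJ)/def2-SVP in the gas phase is 7.1 kcal/mol above the minimum at the reactant end of the path, with Si5-O6 at 1.75 Å (bond order 0.68), Si5-N2 at 2.63 Å (0.09). At 98% of that stretch the path is not yet at its end: the energy there lies 3.1 kcal/mol above the minimum at the product end of the path. The calculation finds a reaction energy in electronic energy between the minima at the two ends of the path at B3LYP-D3(BJ)/def2-SVP in the gas phase that comes to 4.0 kcal/mol.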